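`C/[N+:6]([O-:5])=[CH:4]/c1cccc(Cl)c1.C1[CH:3]=[CH:9]1`

Let us start with the bonds. C4-C3 forms and O5-C9 forms; those are the two new bonds, and nothing is broken outright. Here are the two molecules we bring to each other: `C/[N+:6]([O-:5])=[CH:4]/c1cccc(Cl)c1` and `C1[CH:3]=[CH:9]1`. In the one that carries the chlorophenyl group, C4 is drawn with a double bond to N6, N6 bears the formal positive charge and a methyl group, and O5 bears the formal negative charge. The other molecule is a ring of three carbons, with C3 and C9 as its doubly bonded pair and a methylene group across from them.

Now we read the product, `C[N:6]1[O:5][C@H:9]2C[C@H:3]2[C@@H:4]1c1cccc(Cl)c1`. C4-N6 drops to a single bond. C3-C9 drops to a single bond as well. O5 is now joined to C9 and C4 to C3, so a new ring of five atoms is drawn, and it shares an edge with the three-membered ring, which is still there. The formal charges on N6 and O5 are gone.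

At the saddle point the reacting atoms form a ring of five atoms, and the approach is endo. The structures we work with, the saddle point and the minima on both sides of it, were optimised at B3LYP-D3(BJ)/def2-SVP in the gas phase; every other level we write on the board is a single point on those structures.

That leaves us with questions. How high is the barrier? And what does the number do when we keep these structures and change the level?

Here is our convention: unless something else is named, an energy here is an electronic energy at B3LYP-D3(BJ)/def2-SVP in the gas phase, and a barrier is counted from the separated molecules.

We take the shifts before the barriers, and we keep the same functional while the basis set changes: set against B3LYP-D3(BJ)/def2-SVP, B3LYP-D3(BJ)/def2-TZVP//B3LYP-D3(BJ)/def2-SVP raises the barrier, counted from the separated molecules, by 4.5 kcal/mol, both in electronic energy in the gas phase. Next we change the level to the one we wrote second on the board: set against B3LYP-D3(BJ)/def2-SVP, M06-2X/6-311+G(d,p)//B3LYP-D3(BJ)/def2-SVP raises the barrier, counted from the separated molecules, by 3.7 kcal/mol, both in electronic energy in the gas phase. The third and last change brings us back to the basis set of the optimisation: set against B3LYP-D3(BJ)/def2-SVP, ωB97X-D/def2-SVP//B3LYP-D3(BJ)/def2-SVP raises the barrier, counted from the separated molecules, by 2.0 kcal/mol, both in electronic energy in the gas phase.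

Now the barriers themselves, in the same order. For the starting level the computed value is a 5.0 kcal/mol barrier in electronic energy above the separated molecules at B3LYP-D3(BJ)/def2-SVP in the gas phase. With the basis set changed we write down a 9.5 kcal/mol barrier in electronic energy above the separated molecules at B3LYP-D3(BJ)/def2-TZVP//B3LYP-D3(BJ)/def2-SVP in the gas phase. The next single point comes out as an 8.7 kcal/mol barrier in electronic energy above the separated molecules at M06-2X/6-311+G(d,p)//B3LYP-D3(BJ)/def2-SVP in the gas phase. The final entry on our board is a 7.1 kcal/mol barrier in electronic energy above the separated molecules at ωB97X-D/def2-SVP//B3LYP-D3(BJ)/def2-SVP in the gas phase.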